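`C[Si](C)(C)O[C@@H]1C[C@@H:9]2[N:8]=[N:1][C@H:4]1[CH:7]=[N:3]2`

Start with the drawing alone. A trimethylsilyloxy group sits on the ring carbon next to C4, and a methylene group links that carbon to C9. C9 also carries N3, which is double-bonded to C7, and C7 is joined to C4. The double-bonded pair N1 and N8 bridges C4 and C9. The reaction as drawn is `C[Si](C)(C)O[C@@H]1C[C@@H:9]2[N:8]=[N:1][C@H:4]1[CH:7]=[N:3]2>>C[Si](C)(C)O[C@@H]1C[CH:9]=[N:3][CH:7]=[CH:4]1.[N:1]#[N:8]`. As drawn, from left to right, this step is a retro-Diels-Alder loss of dinitrogen from the bicyclic adduct of an azine and an alkene.

C4-N1 and N8-C9 break. C4-C7 rises to a double bond, C9-N3 rises to a double bond, and N3-C7 drops to a single bond, while N1-N8 rises to a triple bond.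

The forecaster reasoned that no intermediate could sit between the bicycle and the two fragments. It argued that a species with one bond lost would have no reason to pause before the second gave way. The path should then run through a single saddle. The forecaster reasoned that the very strong triple bond would make the step strongly downhill and would place the transition state before the midpoint. The forecaster judged that this driving force would lower the barrier. The two breaking bonds were thought to be unequal. The forecaster argued that N3 would relieve the electron deficiency developing at C9 by pairing with it, and that this new carbon-nitrogen double bond would be more favourable than the carbon-carbon double bond that C4 must build. It expected N8-C9 to stretch ahead of C4-N1.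

Unless the sentence names something else, read every energy as electronic energy at B3LYP-D3(BJ)/def2-SVP in the gas phase and every barrier as measured from the minimum at the reactant end of the path. Charges are IAO charges and bond orders are Wiberg bond orders in the IAO basis.

Where do C4-N1 and N8-C9 stand near the start of the stretch? The point at 2% of the stretch of the path in which the bonds change has an electronic energy at B3LYP-D3(BJ)/def2-SVP in the gas phase of 1.2 kcal/mol above the minimum at the reactant end of the path, with 1.58 Å for C4-N1 (bond order 0.87), 1.56 Å for N8-C9 (0.88).

And where is the saddle? The transition state lies at 27% of the stretch of the path in which the bonds change. The blind forecast that the transition state would be early holds: judged by how far the bond changes have come at the transition state, 38% on average (under 40% early, over 60% late), the transition state is early; the per cent of the stretch says where it lies on the way, which is another measure.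

How high is the climb? The calculation returns a barrier that comes to 10.1 kcal/mol in electronic energy above the minimum at the reactant end of the path at ωB97M-V/def2-TZVP//B3LYP-D3(BJ)/def2-SVP in the gas phase. The geometry's own level gives a barrier that comes to 7.0 kcal/mol in electronic energy above the minimum at the reactant end of the path at B3LYP-D3(BJ)/def2-SVP in the gas phase. The blind forecast of 27.0 kcal/mol for the barrier in electronic energy above the minimum at the reactant end of the path at B3LYP-D3(BJ)/def2-SVP in the gas phase came out 20.0 kcal/mol too high.

How far has each of C4-N1 and N8-C9 come at that saddle? At the transition state, C4-N1 and N8-C9 are about equally far along.

Does either bond break sooner along the path? The blind forecast that N8-C9 would change before C4-N1 along the path does not hold: along the path C4-N1 and N8-C9 change together. C4-N1 has made half of its change by 33% of the stretch of the path in which the bonds change, and N8-C9 has made half of its change by 36% of that stretch.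

Is there any resting place for N1 and N8 on the way? The blind forecast that the path would run in one stage holds: the path runs in one stage.

What remains of C4-N1 and N8-C9 past the saddle? The point at 49% of the stretch of the path in which the bonds change has an electronic energy at B3LYP-D3(BJ)/def2-SVP in the gas phase of 0.0 kcal/mol above the minimum at the reactant end of the path, with 2.08 Å for C4-N1 (bond order 0.27), 2.01 Å for N8-C9 (0.29). The point at 49% of that stretch is not the path's end: its energy stands 34.8 kcal/mol above the minimum at the product end of the path. The whole step carries a -34.8 kcal/mol reaction energy in electronic energy between the minima at the two ends of the path at B3LYP-D3(BJ)/def2-SVP in the gas phase.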